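Notes to self, this step as drawn: `C(/C=C/c1[nH][c:3]c(OC[CH:7]=[CH2:9])c(=O)c1)(c1ccc(cc1)F)=O>>c1c([nH][c:3]2[CH2:9][CH:7]COc2c1=O)/C=C/C(c1ccc(cc1)F)=O`.

Groups around the reacting atoms. C3 is a ring carbon with no hydrogen on it, the radical site of the drawing. One neighbour is the ring nitrogen with its hydrogen; the other is the ring carbon that carries the ether oxygen of the allyl group. That oxygen leads through a methylene to C7, the inner alkene carbon, and C9 is the terminal methylene of the same alkene. The enone chain with its fluorophenyl ketone stands on the other ring carbon next to the nitrogen, and the ring carbonyl sits beside the carbon with the ether oxygen.

Bonds: C9-C3 forms, and nothing breaks as drawn. C9-C7 drops to a single bond, and in the product C7 is the radical site.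

Read left to right, the step is a six-membered ring closure by an aryl radical on an allyl group.

Open points, in my own working list. How long is C9-C3 at the saddle point? How much has C9-C7 stretched there, compared with the two minima? What is the barrier, and where does the step finish?

For the new bond, the computation returns C9-C3 of length 2.36 Å in the transition state and C9-C3 at 1.50 Å at the product end of the path. The alkene bond gives three values to set side by side: C9-C7 at 1.32 Å at the reactant end, C9-C7 at 1.34 Å at the transition state and C9-C7 at 1.48 Å at the path's end.

Now the energies: the zero is the starting minimum, with gas-phase electronic energy. The origin of both energies and geometries is OrbMol v2, a neural network potential. This ring closure has a barrier of 6.6 kcal/mol. For the finish, the computation shows a reaction energy that comes to -39.1 kcal/mol from start to end of the path. The barrier is that of a single starting conformer. The potential approximates ωB97M-V/def2-TZVPD.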